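Which bonds have to be made and broken between the labelled atoms in `C[N:6]1[C:3](=O)[CH2:5][C@H:2]1c1cccc(Cl)c1>>C[N:6]=[C:3]=O.Clc1cccc([CH:2]=[CH2:5])c1`?

As drawn, from left to right, this step is a [2+2] cycloreversion of a beta-lactam to an alkene and an isocyanate.

What stands on the left? The left side holds one molecule, a beta-lactam built on a four-membered ring of one nitrogen and three carbons.

What sits at each ring atom? N6 carries a methyl group and is bonded to C3 and C2. C3 is the carbonyl carbon, bearing its oxygen, and is bonded to C5. C5 is a methylene carbon, bonded to C2. C2 carries one hydrogen and a phenyl ring with chlorine at a meta position, and it is a stereocentre as drawn.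

Which bonds are gone on the right? Two ring bonds break: C5-C3 and C2-N6.

Which bonds are new there? No new pair of atoms is joined. C5-C2 rises to a double bond, and N6-C3 rises to a double bond.

What stands on the right? The right side holds two separate molecules. One is the isocyanate, with the methyl group on N6 and C3 between N6 and the oxygen. The other is the alkene, with the chlorophenyl ring on C2 and C5 as its methylene end.

Only the level of the energy changes: the geometries are those of B3LYP-D3(BJ)/def2-SVP; electronic energies in the gas phase are used throughout; by reaction energy is meant the difference between the separate, relaxed molecules of the two sides.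

This step's reaction energy is 11.6 kcal/mol at B3LYP/def2-SVP and 17.7 kcal/mol at B3LYP-D3(BJ)/def2-SVP; that is a shift of +6.1 kcal/mol.

Within the class, over 46 counted steps, the median shift is +5.2 kcal/mol, with eight of ten between +4.4 kcal/mol and +6.2 kcal/mol; this step is among those counted and lies inside that span.

With a further step of this class in hand, the reaction energy at B3LYP-D3(BJ)/def2-SVP is estimated as the one at B3LYP/def2-SVP plus 5.2 kcal/mol, give or take 1.0 kcal/mol, that span's farthest reach from its median; it is the shift's spread that the margin measures: how near either level comes to the true value is another matter.

For this step the rule yields 11.6 kcal/mol plus 5.2 kcal/mol, that is 16.8 kcal/mol; at B3LYP-D3(BJ)/def2-SVP the calculation gives 17.7 kcal/mol; the difference, 0.9 kcal/mol, is inside the margin.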